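Start with what is drawn. The reactant `[H]/N=C1/[C@@H]2C[CH2:2][C@@H:8]2[O:9]1` is a four-membered carbon ring fused to a second four-membered ring that holds the oxygen O9 and a carbon carrying an exocyclic imine. C8 is one of the two carbons shared by both rings. It is bonded to O9, to the other shared carbon, to the methylene carbon C2 and to the hydrogen H8. C2 is an ordinary ring methylene with two hydrogens of its own. In the product `[H]/N=C1/[C@H](C[CH3:2])[C-:8]=[O+:9]1` the all-carbon ring is gone. C8-C2 breaks, C8-H8 breaks, and C2-H8 forms, so C2 ends up as the methyl end of an ethyl side chain. C8 keeps only O9 and one ring carbon as neighbours and is drawn with a formal negative charge next to a positively charged O9. Three of the named atoms, C8, C2 and H8, make up the small ring through which the hydrogen passes; O9 stands outside it.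

From the structures alone one would expect a costly step. The forecaster reasoned that opening the small ring should help, but that a product with a two-coordinate carbon should lie high in energy. The forecaster concluded that the transition state would therefore be late. The forecaster thought that the carbon-carbon bond would loosen ahead of the hydrogen shift, since its stretching should leave C8 short of electrons and pull the hydrogen across. It pictured two recognisable stages over one saddle, a ring opening and then a hydrogen transfer, and it expected a barrier set by that mix of relief and cost.

Now walk along the computed path. Two conventions come before any number: barriers are counted from the minimum at the reactant end of the path; unless something else is named they are given in electronic energy, in the gas phase, at B3LYP-D3(BJ)/def2-SVP, and the bond orders are of Wiberg's kind, in the IAO basis.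

Near the reactant end the things to look at are the distance from H8 to C2 and the state of the ring bond. There, 7% into the stretch of the path in which the bonds change, the electronic energy at B3LYP-D3(BJ)/def2-SVP in the gas phase stands at 56.1 kcal/mol above the minimum at the reactant end of the path; C2-H8 is 2.09 Å long (bond order 0.02), C8-H8 is 1.09 Å long (0.92), C8-C2 is 2.08 Å long (0.84).

Where does the top of the hill come? In the calculation the transition state comes at 35% of the stretch of the path in which the bonds change. The summit itself amounts to a 71.8 kcal/mol barrier in electronic energy above the minimum at the reactant end of the path at B3LYP-D3(BJ)/def2-SVP in the gas phase. A single-point check on the same geometry returns a 75.4 kcal/mol barrier in electronic energy above the minimum at the reactant end of the path at ωB97M-V/def2-TZVP//B3LYP-D3(BJ)/def2-SVP in the gas phase. On the height of the hill, the blind forecast of 48.0 kcal/mol for the barrier in electronic energy above the minimum at the reactant end of the path at B3LYP-D3(BJ)/def2-SVP in the gas phase was 23.8 kcal/mol too low. The blind forecast that the transition state would be late does not hold: judged by how far the bond changes have come, the transition state is early.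

Next comes the question of how the three bonds share the work. For the ring bond, C8-C2 reaches half of its change at 42% of the stretch of the path in which the bonds change. For the old bond to hydrogen, C8-H8 reaches half of its change at 44% of that stretch, and for the new one, C2-H8 reaches half of its change at 45% of that stretch. As to the sequence, the blind forecast that C8-C2 would change before C8-H8 along the path stays open: the calculation does not settle it. Concerning the outline of the path, the forecast that the path would run in two stages does not hold: the path has a single stage.

What remains is to see where H8 sits and how wide the gap between C8 and C2 is at the product end. At that end, 98% into the stretch of the path in which the bonds change, the electronic energy at B3LYP-D3(BJ)/def2-SVP in the gas phase stands at 50.3 kcal/mol above the minimum at the reactant end of the path; C2-H8 is 1.10 Å long (bond order 0.91), C8-H8 is 2.02 Å long (0.05), C8-C2 is 2.56 Å long (0.06).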